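A forecaster's first thought on seeing these structures would go to the silicon and the partner it would prefer. The drawing, with labels on the reacting atoms, is `C[C:8](=[O:1])[SiH2:5]c1ccncc1>>C[C:8][O:1][SiH2:5]c1ccncc1`. Which bonds have to change? Read from left to right, Si5-O1 forms and Si5-C8 breaks, and the C8-O1 bond drops to a single bond. C8 keeps its methyl group and stays joined to O1, and the pyridyl ring stays on silicon as drawn. As drawn, from left to right, this step is a 1,2-shift of silicon from carbon to oxygen in an acylsilane.

What does an estimate have to rest on when only these structures are at hand? The forecaster reasoned that silicon would strongly prefer bonding to oxygen over carbon. The forecaster pictured the lone pair of the carbonyl oxygen attacking silicon in a tight arrangement of Si5, C8 and O1, with the Si5-C8 bond lengthening. The carbon left behind should be a singlet carbene, and the forecaster reasoned that the siloxy oxygen next to it would donate into its empty orbital. Even with that help the product should lie well above the acylsilane, and the step should be clearly endothermic. For such a step the transition state should resemble the product. The forecaster concluded that Si5-C8 would be substantially stretched and that Si5-O1 would be fairly well formed. Si5-O1 was expected to be longer than a finished silicon-oxygen bond but clearly bonding. The forecaster judged the barrier from that tight geometry and that high-lying product. The forecaster guessed a figure for each of the two distances as well. The transition state was expected to lie late along the path.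

So much for the reasoning from the drawing. What has to be known next is how high the climb is, and a height means nothing until its terms are fixed: barriers are counted from the reactant at its lowest located minimum; unless something else is named they are given in electronic energy, in the gas phase, at PBE0-D3(BJ)/def2-SVP//B3LYP-D3(BJ)/def2-SVP. Does the surrounding medium matter enough to unsettle a gas-phase figure? Going from the gas phase to a conductor-like polarizable continuum model of toluene at B3LYP-D3(BJ)/def2-SVP, in electronic energy, moves the barrier, counted from the reactant at its lowest located minimum, by 0.6 kcal/mol, which counts as about the same. For the polar case, going from the gas phase to a conductor-like polarizable continuum model of acetonitrile at B3LYP-D3(BJ)/def2-SVP, in electronic energy, raises the barrier, counted from the reactant at its lowest located minimum, by 1.1 kcal/mol. And how much hangs on the choice of functional and basis set? On the geometries optimised at B3LYP-D3(BJ)/def2-SVP, the saddle point's and those of the minima on both sides, the barrier in electronic energy above the reactant at its lowest located minimum in the gas phase comes to 34.9 kcal/mol at B3LYP-D3(BJ)/def2-SVP, 32.8 kcal/mol at B3LYP-D3(BJ)/6-31G(d), 31.2 kcal/mol at B3LYP-D3(BJ)/def2-TZVP, 31.7 kcal/mol at M06-2X/6-311+G(d,p) and 34.6 kcal/mol at PBE0-D3(BJ)/def2-SVP. The blind forecast of 28.0 kcal/mol for the barrier in electronic energy above the reactant at its lowest located minimum at PBE0-D3(BJ)/def2-SVP//B3LYP-D3(BJ)/def2-SVP in the gas phase came out 6.6 kcal/mol too low.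

What does the whole step cost, from one side to the other? The calculation arrives at a reaction energy of 35.1 kcal/mol in electronic energy between the separate, relaxed molecules of the two sides at PBE0-D3(BJ)/def2-SVP//B3LYP-D3(BJ)/def2-SVP in the gas phase.

Now the geometry, one bond at a time, beginning with the bond that is lost. The acylsilane has Si5-C8 measuring 1.95 Å at the reactant end of the path, and the optimised structure of the saddle region has Si5-C8 measuring 2.11 Å at the transition state. The forecast of 2.15 Å for Si5-C8 came out 0.04 Å too long, which counts as a hit.

Next comes the bond to oxygen, where the computed structure has Si5-O1 measuring 1.80 Å. The forecast of 1.95 Å for Si5-O1 came out 0.15 Å too long, which counts as a hit. The other end of the path then has Si5-O1 measuring 1.74 Å at the product end of the path.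

Distances alone leave open how far each bond has come, and answering that takes a measure of bonding: bond orders are Wiberg bond orders in the IAO basis and charges are IAO charges, at B3LYP-D3(BJ)/def2-SVP. The transition state carries an Si5-O1 bond order of 0.50 at the transition state and an Si5-C8 bond order of 0.39, beside a C8-O1 bond order of 1.56. Where does the charge sit on the three reacting atoms? The calculation starts from Si5 with a charge of 0.69 e at the reactant end of the path and comes to Si5 with a charge of 0.95 e at the transition state. The carbon runs from C8 with a charge of 0.15 e at the reactant end of the path to C8 with a charge of 0.05 e at the transition state. The oxygen runs from O1 with a charge of -0.38 e at the reactant end of the path to O1 with a charge of -0.46 e at the transition state.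

One question is left: how far along the path does this structure stand? Si5-O1 has made 72% of its change in bond order, and Si5-C8 has made 60% of its change in bond order. On average the two forming and breaking bonds stand at 66% of their change in bond order, with a synchronicity of 0.91 at the transition state. The blind forecast that the transition state would be late holds: this is a late transition state. On the same geometries the more reliable ωB97M-V/def2-TZVP gives this step a barrier of 27.1 kcal/mol and a reaction energy of +26.3 kcal/mol.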